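Which bonds have to be made and which broken in `c1ccc(/[CH:8]=[CH:7]/[CH:5]=[CH:6]\[CH:4]=[CH:2]/[CH:3]=[CH2:10])nc1>>c1ccc([C@@H:8]2[CH2:10]\[CH:3]=[CH:2]/[CH:4]=[CH:6]\[CH:5]=[CH:7]/2)nc1`? One bond forms, C10-C8, and no bond breaks. Walking along the chain, C10-C3 drops to a single bond, C3-C2 rises to a double bond, C2-C4 drops to a single bond, C4-C6 rises to a double bond, C6-C5 drops to a single bond, C5-C7 rises to a double bond, and C7-C8 drops to a single bond. The pyridine ring stands on C8, and C10 is the methylene end of the chain. What comes out is a ring of eight carbons carrying that pyridine ring.

So far this is bookkeeping: it says which atoms take part and gives no cost. A sceptic wants two things settled before any height is quoted: what sort of step this is, and what the height is to be counted from.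

As drawn, from left to right, this step is an 8 pi electrocyclic ring closure of an octatetraene.

The barrier is counted from the lowest conformer of the tetraene; the reactant end of the computed path is a coiled form of the chain that lies above that conformer, so a height counted from that end is smaller and is not the barrier of the reaction.

Even then, the word barrier stays empty until three questions are answered. Which energy is meant, computed how, and counted from where? One convention answers all three: the setting, unless another is named: electronic energy, ωB97M-V/def2-TZVP//B3LYP-D3(BJ)/def2-SVP, the gas phase, with a barrier measured from the reactant at its lowest located minimum.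

How high, then, is the saddle point? The calculation finds a 16.2 kcal/mol barrier above the reactant at its lowest located minimum, in electronic energy at ωB97M-V/def2-TZVP//B3LYP-D3(BJ)/def2-SVP in the gas phase for it.

One value from one method leaves the next question open. What does the same saddle point cost when the structures stay as they are and only the method of the energy is exchanged? With the saddle point and the minima on both sides kept as optimised at B3LYP-D3(BJ)/def2-SVP, the barrier in electronic energy above the reactant at its lowest located minimum in the gas phase comes to 12.8 kcal/mol at B3LYP-D3(BJ)/def2-SVP, 18.0 kcal/mol at B3LYP/6-31G(d), 11.8 kcal/mol at PBE0-D3(BJ)/def2-SVP, 14.8 kcal/mol at ωB97X-D/6-311+G(d,p) and 16.2 kcal/mol at ωB97M-V/def2-TZVP.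

A shift needs a fixed reference, and the natural one is the method that produced the structures. In electronic energy in the gas phase, the change from B3LYP-D3(BJ)/def2-SVP to B3LYP/6-31G(d)//B3LYP-D3(BJ)/def2-SVP raises the barrier, counted from the reactant at its lowest located minimum, by 5.2 kcal/mol. Next, in electronic energy in the gas phase, the change from B3LYP-D3(BJ)/def2-SVP to PBE0-D3(BJ)/def2-SVP//B3LYP-D3(BJ)/def2-SVP moves the barrier, counted from the reactant at its lowest located minimum, by 1.0 kcal/mol: the two values count as about the same. Then, in electronic energy in the gas phase, the change from B3LYP-D3(BJ)/def2-SVP to ωB97X-D/6-311+G(d,p)//B3LYP-D3(BJ)/def2-SVP raises the barrier, counted from the reactant at its lowest located minimum, by 2.0 kcal/mol.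

One thing remains to be asked: where does the step lead, once the ring has closed?

The step shows a -14.6 kcal/mol reaction energy between the minima at the two ends of the path, in electronic energy at B3LYP-D3(BJ)/def2-SVP in the gas phase.

The step has a -21.4 kcal/mol reaction energy between the minima at the two ends of the path, in electronic energy at ωB97M-V/def2-TZVP//B3LYP-D3(BJ)/def2-SVP in the gas phase.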